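What the forecaster had to go on: the drawn structures, the bonds that change, the level, the medium and the question asked. What it did not have: a single number of the calculation. These notes start from the same place, with the drawing.

The step as drawn: `Cc1cc(C(F)F)c[n:5][c:4]1[N:6]=[N+:3]=[N-:9]>>Cc1cc(C(F)F)c[n:5]2[c:4]1[n:6][n:3][n:9]2`

The step drawn here, read from left to right, is an azide-tetrazole ring closure.

Reading the left side: the six-membered ring holds one nitrogen, N5, and N5 is bonded to C4. C4 carries the azide chain, which runs N6, N3, N9, with N9 at the free end. The formal charges sit on that chain, plus on N3 and minus on N9. A methyl group stands on the ring carbon next to C4. The difluoromethyl group stands on another ring carbon, and one ring carbon lies between that carbon and N5. On the right side N9 is bonded to N5, so N5-N9 forms and the open chain becomes part of a ring. The product drawing has a six-membered ring and a five-membered ring sharing an edge. The methyl and difluoromethyl groups stay where they are.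

The forecaster reasoned that N5 would attack N9 with its in-plane lone pair. It expected the azide to swing toward N5 and then bend N9 out of line. It judged that bending to be the main cost. The forecaster reasoned that the methyl group would help slightly. It expected the difluoromethyl group to draw electron density from N5 and make the closure somewhat harder. From all this the forecaster guessed a barrier. The forecaster pictured N5-N9 at the saddle point as inside van der Waals contact and short of a full single bond. It expected the azide to be strongly bent there. It reasoned that the new bond would be partly made and the change in the azide incomplete. It concluded that the transition state would be central.

Now the calculation, beginning with the saddle point itself. Its optimised structure has a single imaginary frequency of 262i cm-1. The path runs in one stage.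

The height of the climb comes next. Here the level is ωB97X-D/def2-TZVP//B3LYP-D3(BJ)/def2-SVP in the gas phase, energies are told in free energy (low modes after Grimme, 1 M) and a barrier is measured from the minimum at the reactant end of the path, save where something else is named. A quick side check on the surroundings goes here, so that it stays apart from the main figure. At B3LYP-D3(BJ)/def2-SVP, in electronic energy, the SMD (solvation model based on density) continuum model of acetonitrile in place of the gas phase lowers the barrier, counted from the reactant at its lowest located minimum, by 2.3 kcal/mol. At B3LYP-D3(BJ)/def2-SVP, in electronic energy, the SMD (solvation model based on density) continuum model of toluene in place of the gas phase lowers the barrier, counted from the reactant at its lowest located minimum, by 1.3 kcal/mol.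

Back to the main question, how high the climb is. With the saddle point and the minima on both sides kept as optimised at B3LYP-D3(BJ)/def2-SVP, the barrier in free energy (low modes after Grimme, 1 M) above the minimum at the reactant end of the path in the gas phase comes to 20.3 kcal/mol at B3LYP-D3(BJ)/def2-SVP, 20.5 kcal/mol at PBE0-D3(BJ)/def2-SVP, 19.9 kcal/mol at ωB97M-V/def2-TZVP, 21.7 kcal/mol at ωB97X-D/def2-SVP and 21.6 kcal/mol at ωB97X-D/def2-TZVP. The blind forecast of 23.0 kcal/mol for the barrier in free energy (low modes after Grimme, 1 M) above the minimum at the reactant end of the path at ωB97X-D/def2-TZVP//B3LYP-D3(BJ)/def2-SVP in the gas phase lies 1.4 kcal/mol over the calculated value and counts as a hit.

For the whole step the calculation has a reaction energy of -1.6 kcal/mol in free energy (low modes after Grimme, 1 M) between the minima at the two ends of the path at ωB97X-D/def2-TZVP//B3LYP-D3(BJ)/def2-SVP in the gas phase.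

The next question is the length of the new bond. The optimised structures give N5-N9 measuring 1.35 Å at the product end of the path, and N5-N9 measuring 1.98 Å at the transition state. The forecast of 1.95 Å for N5-N9 is 0.03 Å shorter than the calculated value and counts as a hit.

What remains is the electronic side of the saddle point. Charges are IAO charges and bond orders are Wiberg bond orders in the IAO basis, at B3LYP-D3(BJ)/def2-SVP. The ring nitrogen carries -0.31 e on N5 at the reactant end of the path, then -0.18 e on N5 at the transition state. The terminal azide nitrogen carries -0.12 e on N9 at the reactant end of the path, then -0.06 e on N9 at the transition state. The three bonds on my list stand at a bond order of 0.45 for N5-N9, a bond order of 1.19 for C4-N6 and a bond order of 2.10 for N3-N9. N5-N9 stands at 37% of its change in bond order. The blind forecast that the transition state would be central does not hold: the transition state is early.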